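`O=[C:4]([N:9]=[N+:3]=[N-:5])[C:1]1(c2cccnc2)CC1`

The bonds to make and break, C1-N9 against C1-C4 and N9-N3, come straight from the labels: `O=[C:4]([N:9]=[N+:3]=[N-:5])[C:1]1(c2cccnc2)CC1>>[N:5]#[N:3].O=[C:4]=[N:9][C:1]1(c2cccnc2)CC1`. As drawn, from left to right, this step is a Curtius rearrangement.

Start with the reactant, `O=[C:4]([N:9]=[N+:3]=[N-:5])[C:1]1(c2cccnc2)CC1`, an acyl azide. C1 is a quaternary carbon: it bears the carbonyl carbon C4, a pyridine ring and two methylene carbons, and with those two methylenes it makes up a three-membered ring. The pyridine ring is joined to C1 through a ring carbon separated by one carbon from the ring nitrogen. C4 has a double bond to its oxygen and single bonds to C1 and N9. N9 is the inner nitrogen of the azide chain, with C4 on one side and a double bond to N3 on the other. N3 carries the formal positive charge and the terminal nitrogen N5 the formal negative charge, and the molecule as a whole is neutral. None of the five labelled atoms bears a hydrogen.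

Now the changes, one molecule on the left and two on the right. C1-C4 breaks, and the carbonyl carbon is no longer attached to the three-membered ring. N9-N3 breaks, and that cuts the chain of three nitrogens: N9 stays with the organic fragment, while N3 and N5 stay with each other. The products are `[N:5]#[N:3]` and `O=[C:4]=[N:9][C:1]1(c2cccnc2)CC1`. The small one is dinitrogen, where N3-N5 rises to a triple bond. The large one is an isocyanate: C1-N9 is the new bond, C4-N9 rises to a double bond, and C4 now bears two double bonds, one to oxygen and one to N9. C1 still bears the pyridine ring and remains part of the three-membered ring. Neither product carries a formal charge.

Both barriers count from the reactant at its lowest located minimum, at B3LYP-D3(BJ)/def2-SVP, with geometries and harmonic frequencies of that level, as an ideal gas at 298.15 K and 1 atm; in this class one molecule passes through the saddle point. The Gibbs free energy of activation is the electronic barrier plus the changes in zero-point energy and thermal enthalpy, plus the entropy term, which is minus the temperature times the change in entropy. The barrier goes from 38.2 kcal/mol in electronic energy to 34.7 kcal/mol in free energy: by -3.5 kcal/mol. One molecule keeps its translation and nearly all its rotation: the entropy term alone comes to -1.0 kcal/mol. 220 reactions of the class are counted: their median correction is -3.6 kcal/mol, and four of five run from -4.9 kcal/mol to -3.1 kcal/mol; here it lies inside that range. For a further reaction of the class: its electronic barrier less 3.6 kcal/mol, margin 1.3 kcal/mol: enough in at least four of five counted reactions. What the median correction gives here, 34.6 kcal/mol, misses the computed 34.7 kcal/mol by 0.1 kcal/mol: inside the margin. On the same geometries the more reliable ωB97M-V/def2-TZVP gives this step an electronic barrier of 30.4 kcal/mol.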